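Which bonds have to be made and which have to give way when the two molecules of `C/[CH:7]=[N+:5](/C)[O-:3].C/[N:2]=[CH:1]/CC(F)(F)F>>C[C@H:7]1[N:5](C)[O:3][C@H:1](CC(F)(F)F)[N:2]1C` combine, and what stands at the reacting atoms on each side?

As drawn, from left to right, this step is a 1,3-dipolar cycloaddition of a nitrone to an imine.

The bonds to be made are C7-N2, between the nitrone carbon and the imine nitrogen, and O3-C1, between the nitrone oxygen and the imine carbon. No atom leaves either partner, and the two drawn double bonds give way instead: C7-N5 drops to a single bond, and N2-C1 drops to a single bond. On the left, the nitrone has C7 doubly bonded to N5. C7 carries one methyl group and one hydrogen, while N5 carries a methyl group and O3, with a formal positive charge on N5 and a formal negative charge on O3. The imine has N2 doubly bonded to C1. N2 carries a methyl group, and C1 carries one hydrogen and a methylene group that ends in a trifluoromethyl group. On the right stands one molecule with no formal charges, a five-membered ring that runs C7, N5, O3, C1, N2 and closes back on C7. C7 and C1 are both drawn as stereocentres.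

Reaction energies are differences between the separate, relaxed molecules of the two sides; all energies are electronic energies in the gas phase; both levels are run on one set of geometries, from B3LYP-D3(BJ)/def2-SVP.

This step's reaction energy reads -13.8 kcal/mol at B3LYP/def2-SVP and -21.7 kcal/mol at B3LYP-D3(BJ)/def2-SVP; the shift is -7.9 kcal/mol.

Over 73 counted steps of this class, the shift has a median of -7.5 kcal/mol, eight of ten from -8.5 kcal/mol to -6.2 kcal/mol; this step is among those counted and lies inside that span.

With a further step of this class in hand, take 7.5 kcal/mol off the value at B3LYP/def2-SVP, and the result estimates that step's reaction energy at B3LYP-D3(BJ)/def2-SVP, usually to within 1.3 kcal/mol, as far as that span reaches from the median; that margin is on the change of level alone.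

Worked on this step, -13.8 kcal/mol less 7.5 kcal/mol makes -21.3 kcal/mol, where B3LYP-D3(BJ)/def2-SVP gives -21.7 kcal/mol, 0.4 kcal/mol away, inside the margin.

How often such an estimate holds was counted on some computed cases of the class; for further cases it may hold less often.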